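How high is the barrier of the step `FC(F)(F)CO[C@:6]([NH+:5]1CCCC1)([C@@]12[C@H]3[C@@H](CCC1)C[C@@H](C2)CC3)[O-:1].[nH:4]1cccc[c:9]1=[O:10]>>C1C[N:5]([C@:6](OCC(F)(F)F)([OH:1])[C@]23[C@@H]4CC[C@H](C2)C[C@@H]4CCC3)CC1.[OH:10][c:9]1[n:4]cccc1`, and how long are O1-H4 and N5-H5 at its transition state?

The forecaster pictured the pyridone lying across the charged adduct, with H4 aimed at O1 and with O10 accepting H5 from N5. The drawing shows a proton relay via 2-pyridone that turns a zwitterionic tetrahedral adduct into the neutral one.

The drawn structures give the following. In the substrate, C6 carries O1, N5, the oxygen of the trifluoroethoxy group and a polycyclic cage. O1 bears a formal negative charge, and N5 is the positively charged nitrogen of a pyrrolidine ring, with H5 on it. In the pyridone, H4 sits on the ring nitrogen N4, and O10 is double-bonded to C9. In the products, the former H4 sits on O1, the former H5 sits on O10, and N5 is neutral. Two bonds form, O1-H4 and H5-O10, and two break, N5-H5 and N4-H4.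

The forecaster reasoned that the charge-separated adduct would be very poorly stabilised. The forecaster judged the alkoxide at O1 strongly basic and the ammonium at N5 strongly acidic. The trifluoroethoxy group and the nearby ammonium would temper O1 slightly. Collapse of that charge separation should therefore be strongly downhill. The forecaster assumed that the contacts carrying the protons would be short and polarised. Little heavy-atom motion should then be needed. The forecaster argued that the polycyclic cage on C6 should not hinder the relay much. The forecaster inferred its figure for the barrier from these points.

For the lengths, the forecaster reasoned that the oxyanion would be the strongest driving force, so H4 should run ahead of H5. That should leave a pyridonate-like ring at the saddle point, and that ring should then pull H5 from the ammonium. H4 should sit close to O1 at the transition state, with O1-H4 only modestly stretched beyond a normal hydroxyl bond. H5 should be partway across, with N5-H5 appreciably stretched beyond a normal ammonium bond and with that bond unbroken.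

Turning to the calculation, gas-phase free energy (low modes treated after Grimme, 1 atm and 298 K) is meant, counted from the minimum at the start of the path, save where noted; in that minimum the molecules lie together as one complex. The source of energies and geometries is the neural network potential OrbMol v2.

For this step the calculation finds a barrier of 3.0 kcal/mol, and the blind forecast of 3.0 kcal/mol for the barrier came out right to the printed digit. Alongside it the step carries a 1.0 kcal/mol reaction energy, between the path's two minima, where the products stay together as one complex. At this level and between those minima, the step is slightly uphill, so the guess of a strongly downhill collapse did not hold. The path started from a single starting conformer.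

Now the proton H4, held between N4 and O1. For this proton the optimised structures set an N4-H4 distance of 1.05 Å in the path's first minimum beside O1-H4 of length 0.99 Å at the product end of the path. Next comes an N4-H4 distance of 1.37 Å at the transition state. Beside it stands an O1-H4 distance of 1.14 Å in the transition structure, and the guess of 1.12 Å for O1-H4 ended up 0.02 Å too short.

The bond orders are Wiberg values, taken from GFN2-xTB. For the same proton they give N4-H4 with a bond order of 0.34 at the saddle and O1-H4 with a bond order of 0.52. The two carbon-oxygen bonds at the proton sites show O1-C6 with a bond order of 1.12 and O10-C9 with a bond order of 1.39.

The remaining proton is H5. On the side of its new partner O10, the computed geometries have H5-O10 at 1.52 Å at the saddle point, against an H5-O10 distance of 1.01 Å at the product end of the path. This proton carries H5-O10 with a bond order of 0.18 at the saddle and N5-H5 with a bond order of 0.72. On the side of N5, the substrate shows N5-H5 measuring 1.04 Å at the reactant end. Then comes an N5-H5 distance of 1.09 Å in the transition structure, and the forecast of 1.25 Å for N5-H5 was 0.16 Å too long. The potential approximates ωB97M-V with def2-TZVPD. The energy of the saddle point was lowered by three tenths of a kcal/mol, to match DFT on like steps.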